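`COC(=O)[C:4]1=[C:8](c2ccc(Cl)cc2)[N:3](C)[C:7](=[O:5])[C:1]1=[O:2]`

On C4 of `COC(=O)[C:4]1=[C:8](c2ccc(Cl)cc2)[N:3](C)[C:7](=[O:5])[C:1]1=[O:2]` sits a methyl ester group; its neighbour C8 bears a para-chlorophenyl ring, and N3 bears a methyl group. The step as drawn is `COC(=O)[C:4]1=[C:8](c2ccc(Cl)cc2)[N:3](C)[C:7](=[O:5])[C:1]1=[O:2]>>COC(=O)[C:4](/[C:8](c1ccc(Cl)cc1)=[N:3]/C)=[C:1]=[O:2].[C-:7]#[O+:5]`. As drawn, from left to right, this step is a loss of carbon monoxide from a pyrrole-2,3-dione to an imidoylketene.

What does the reactant look like around these atoms? Its ring has five members. They run N3, C7, C1, C4, C8 and back to N3, with the ring's carbon-carbon double bond between C4 and C8. C7 carries O5 and C1 carries O2, each as a carbonyl group, and the two carbonyl carbons stand side by side. C7 lies between N3 and C1, which makes it the amide carbon of the ring.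

What stands on the product side? There are two molecules and no ring other than the aryl ring. One, `COC(=O)[C:4](/[C:8](c1ccc(Cl)cc1)=[N:3]/C)=[C:1]=[O:2]`, is the open-chain imidoylketene. In it C4 is joined to the ester carbon, to C1 and to C8. C1 is the ketene carbon, bound to C4 and O2 alone, and N3 is an imine nitrogen, bound to C8 and its methyl group. The other, `[C-:7]#[O+:5]`, is carbon monoxide, made of C7 and O5, with a formal negative charge on C7 and a formal positive charge on O5.

Which bonds are gone, and which are new? Two bonds break: N3-C7 and C7-C1. No pair of atoms that stands apart in the reactant is bonded in the products.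

Which drawn bond orders differ? N3-C8 rises to a double bond. C1-C4 rises to a double bond. C4-C8 drops to a single bond. C7-O5, a double bond in the ring, is a triple bond in carbon monoxide.

By reaction energy is meant the difference between the separate, relaxed molecules of the two sides; one set of geometries, optimised at B3LYP-D3(BJ)/def2-SVP, serves both levels; the energies are electronic, in the gas phase. At B3LYP-D3(BJ)/def2-SVP this step's reaction energy is 40.1 kcal/mol; at B3LYP-D3(BJ)/def2-TZVP it is 30.8 kcal/mol: the reaction energy shifts by -9.3 kcal/mol. Among the 226 steps counted for this class, the same change of level shifts the reaction energy by -9.1 kcal/mol in the median, by -9.6 kcal/mol to -8.5 kcal/mol in eight of ten; this step, one of those counted, lies inside that span. For a further step in this class, take 9.1 kcal/mol off its reaction energy at B3LYP-D3(BJ)/def2-SVP to estimate the one at B3LYP-D3(BJ)/def2-TZVP, give or take 0.6 kcal/mol (how far that span reaches from its median); the margin is on the shift between the two levels alone, not on how accurate either level is. Worked on this step, 40.1 kcal/mol less 9.1 kcal/mol makes 31.0 kcal/mol, where B3LYP-D3(BJ)/def2-TZVP gives 30.8 kcal/mol, 0.2 kcal/mol away, inside the margin.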